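`C[C:6]1(C)[CH:7]=[CH:3][CH:1]=[C:2](C(F)F)[S:9]1`

Look at the ring as drawn. S9 is bonded to C2 and to C6. C6 is a saturated ring carbon that carries two methyl groups, and C2 carries a difluoromethyl group. The ring closes through C7, C3 and C1, with double bonds at C7-C3 and C1-C2. What happens when you open it? Here is the reaction: `C[C:6]1(C)[CH:7]=[CH:3][CH:1]=[C:2](C(F)F)[S:9]1>>C[C:6](C)=[CH:7]/[CH:3]=[CH:1]\[C:2](C(F)F)=[S:9]`. As drawn, from left to right, this step is a six-electron ring opening of a 2H-thiopyran, in which the bond from sulfur to the saturated ring carbon breaks, to an open-chain thiocarbonyl compound with a cis middle double bond. Follow the bonds on your own drawing. S9-C6 breaks. S9-C2, C6-C7 and C3-C1 each rise to a double bond, while C7-C3 and C1-C2 each drop to a single bond.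

How hard should that be, judging from the structures alone? The forecaster reasoned that the two methyl groups make the breaking bond a weak tertiary one. That should bring the barrier beneath that of a typical cyclohexadiene opening. The same methyl groups should make the open form less uphill. The difluoromethyl group was thought to give a small push the other way. The forecaster argued that a thiocarbonyl double bond is a poor one, and that the closed ring should be clearly preferred.

So how high is the climb? You need the ground rules in place: the setting, unless another is named: electronic energy, ωB97M-V/def2-TZVP//B3LYP-D3(BJ)/def2-SVP, the gas phase, with a barrier measured from the reactant at its lowest located minimum. The calculation finds a 31.2 kcal/mol barrier above the reactant at its lowest located minimum, in electronic energy at ωB97M-V/def2-TZVP//B3LYP-D3(BJ)/def2-SVP in the gas phase. The blind forecast of 26.0 kcal/mol for the barrier in electronic energy above the reactant at its lowest located minimum at ωB97M-V/def2-TZVP//B3LYP-D3(BJ)/def2-SVP in the gas phase came out 5.2 kcal/mol too low.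

From where else can you count? The minimum at the reactant end of the path is a starting point of its own, and it carries a 31.2 kcal/mol barrier above the minimum at the reactant end of the path, in electronic energy at ωB97M-V/def2-TZVP//B3LYP-D3(BJ)/def2-SVP in the gas phase.

Now swap the level on the same structures: the barrier in electronic energy above the reactant at its lowest located minimum in the gas phase, always with the saddle point and the minima on both sides as optimised at B3LYP-D3(BJ)/def2-SVP, comes to 23.0 kcal/mol at B3LYP-D3(BJ)/def2-SVP, 29.9 kcal/mol at M06-2X/def2-TZVP, 29.8 kcal/mol at ωB97X-D/def2-TZVP and 31.2 kcal/mol at ωB97M-V/def2-TZVP. Take the gaps one at a time. Set against B3LYP-D3(BJ)/def2-SVP, M06-2X/def2-TZVP//B3LYP-D3(BJ)/def2-SVP raises the barrier, counted from the reactant at its lowest located minimum, by 6.9 kcal/mol; both barriers are in electronic energy in the gas phase. The next gap comes from a range-separated functional: set against B3LYP-D3(BJ)/def2-SVP, ωB97X-D/def2-TZVP//B3LYP-D3(BJ)/def2-SVP raises the barrier, counted from the reactant at its lowest located minimum, by 6.8 kcal/mol; both barriers are in electronic energy in the gas phase.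

What does a surrounding medium do? At B3LYP-D3(BJ)/def2-SVP, in electronic energy, a conductor-like polarizable continuum model of acetonitrile in place of the gas phase moves the barrier, counted from the reactant at its lowest located minimum, by 0.4 kcal/mol: the two values count as about the same. A second model of that medium comes next: at B3LYP-D3(BJ)/def2-SVP, in electronic energy, the SMD (solvation model based on density) continuum model of acetonitrile in place of the gas phase moves the barrier, counted from the reactant at its lowest located minimum, by 0.5 kcal/mol: the two values count as about the same. Now try the other medium. At B3LYP-D3(BJ)/def2-SVP, in electronic energy, a conductor-like polarizable continuum model of toluene in place of the gas phase moves the barrier, counted from the reactant at its lowest located minimum, by 0.1 kcal/mol: the two values count as about the same. Its second model completes the set: at B3LYP-D3(BJ)/def2-SVP, in electronic energy, the SMD (solvation model based on density) continuum model of toluene in place of the gas phase moves the barrier, counted from the reactant at its lowest located minimum, by 0.4 kcal/mol: the two values count as about the same.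

Where does the step lead? The opening has a reaction energy of 19.0 kcal/mol between the reactant and the product, each at its lowest located minimum, in electronic energy at ωB97M-V/def2-TZVP//B3LYP-D3(BJ)/def2-SVP in the gas phase. The blind forecast of 11.0 kcal/mol for the reaction energy in electronic energy between the reactant and the product, each at its lowest located minimum at ωB97M-V/def2-TZVP//B3LYP-D3(BJ)/def2-SVP in the gas phase came out 8.0 kcal/mol too low. The path has a reaction energy of 23.1 kcal/mol between the minima at the two ends of the path, in electronic energy at ωB97M-V/def2-TZVP//B3LYP-D3(BJ)/def2-SVP in the gas phase. It also has a reaction energy of 16.6 kcal/mol between the minima at the two ends of the path, in electronic energy at B3LYP-D3(BJ)/def2-SVP in the gas phase.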